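What do the drawn structures say by themselves? The reactant is `C=[C:7](C/[C:9](O)=[C:3](\C)O)[O:8]N`. C7 is one end of a terminal double bond and carries O8, which in turn carries an amino group. A methylene group links C7 to C9. C9 bears a hydroxyl group and is drawn with a double bond to C3, which bears a second hydroxyl group and a methyl group. The product is `C=[C:7]1C[C@@:9]1(O)[C@:3](C)(O)[O:8]N`. In it C7, the methylene carbon and C9 make up a three-membered ring, the exocyclic double bond still stands on C7, and O8 with its amino group now sits on C3.

Which bonds must change? C9-C7 forms and closes the small ring. C3-O8 forms as well. C7-O8 breaks. C9-C3 drops to a single bond. The reacting atoms C7, C9, C3 and O8 form a ring of four atoms at the transition state.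

What would one expect with nothing but these drawings? The forecaster reasoned that C9 would attack C7 and that O8 would be pushed off C7 with its electron pair. It reasoned that C3 would then take on positive character supported by its own hydroxyl group, and that O8 would be captured there only afterwards. The forecaster therefore expected C7-O8 to change ahead of C3-O8. It pictured a saddle point lying toward the product side, where the ring closure and the loss of the old carbon-oxygen bond should be largely done while O8 should still be distant from C3. The forecaster thought the descent would hold a second phase in which O8 swings over to C3, so that the path would run in two stages over one saddle point. As to the height, the forecaster argued that breaking a vinylic carbon-oxygen bond, building a three-membered ring and giving up the enol double bond should all cost energy, and that the hydroxyl groups and the leaving oxygen would ease this only in part.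

Before any number can be weighed, its meaning has to be fixed. On the energies, what follows is electronic energy at B3LYP-D3(BJ)/def2-SVP in the gas phase wherever nothing else is named, with each barrier counted from the minimum at the reactant end of the path. On the electronic measures, the charges are IAO charges and the bond orders are of Wiberg's kind, in the IAO basis.

Where do the four atoms stand at the start of the stretch that matters? In the calculation, 1% into the stretch of the path in which the bonds change, the electronic energy at B3LYP-D3(BJ)/def2-SVP in the gas phase stands at 33.9 kcal/mol above the minimum at the reactant end of the path; C9-C7 is 2.13 Å long (bond order 0.09), C3-O8 is 2.31 Å long (0.03), C7-O8 is 1.41 Å long (0.96).

How high is the top? The path passes over a barrier in electronic energy above the minimum at the reactant end of the path at B3LYP-D3(BJ)/def2-SVP in the gas phase that comes to 74.1 kcal/mol. A second method on the same geometries yields a barrier in electronic energy above the minimum at the reactant end of the path at ωB97M-V/def2-TZVP//B3LYP-D3(BJ)/def2-SVP in the gas phase that comes to 77.7 kcal/mol. On the height, then, the blind forecast of 39.0 kcal/mol for the barrier in electronic energy above the minimum at the reactant end of the path at B3LYP-D3(BJ)/def2-SVP in the gas phase came out 35.1 kcal/mol too low.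

Where on the stretch is that top? Computed along the path, the transition state lies at 48% of the stretch of the path in which the bonds change. The blind forecast that the transition state would be late does not hold: judged by how far the bond changes have come, the transition state is central.

What remains to be done on the far side? The thing to look at is O8 between its two carbon partners: 74% into the stretch of the path in which the bonds change, the electronic energy at B3LYP-D3(BJ)/def2-SVP in the gas phase stands at 62.6 kcal/mol above the minimum at the reactant end of the path; C9-C7 is 1.49 Å long (bond order 0.92), C3-O8 is 1.79 Å long (0.61), C7-O8 is 2.01 Å long (0.17).

Do the bonds change as a set or in a sequence? For the ring closure and the new carbon-oxygen bond, along the path C3-O8 lags behind C9-C7. For the ring closure and the old carbon-oxygen bond, along the path C7-O8 lags behind C9-C7. Regarding the two bonds of O8, the blind forecast that C7-O8 would change before C3-O8 along the path has the numbers leaning its way: the bond orders on the far side put C7-O8 ahead, though the lead is not wide enough on every measure for a firm call. Concerning the number of phases, the forecast that the path would run in two stages does not hold: along the path the bonds change in one stage.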